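Which bonds are new and which are gone in the step `[F:9][C:1][F:8].CC[C:5]#[C:7]CC>>CC[C:5]1=[C:7](CC)[C@@:1]1([F:9])[F:8]`, and what does the drawing place at the reacting atoms?

Two fluorine atoms, F8 and F9, sit on C1, and one ethyl group sits on each of C5 and C7. The step drawn here, read from left to right, is an addition of a singlet carbene to an alkyne (a cyclopropene forms). On the left stand two molecules. One is difluorocarbene, `[F:9][C:1][F:8]`, whose carbon C1 is bonded to F8 and F9 alone. The other is an alkyne, `CC[C:5]#[C:7]CC`, a chain of six carbons with the triple bond C5-C7 at its middle. On the right stands one molecule, `CC[C:5]1=[C:7](CC)[C:1]1([F:9])[F:8]`. Its ring has three carbon atoms. Two bonds form, C1-C5 and C1-C7. C5-C7, triple on the left, is double on the right. No pair of atoms bonded on the left stands apart on the right. In the product, C1 has four neighbours: C5, C7, F8 and F9. C5 and C7 each have three: one another, C1 and the methylene carbon of an ethyl group. No reacting carbon carries a hydrogen.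

One set of geometries, optimised at B3LYP-D3(BJ)/def2-SVP, serves both levels; a reaction energy is the difference between the separate, relaxed molecules of the two sides; electronic energies in the gas phase are used throughout. At B3LYP/def2-SVP this step's reaction energy is -53.6 kcal/mol; at B3LYP-D3(BJ)/def2-SVP it is -57.8 kcal/mol, a shift of -4.2 kcal/mol. Over 239 counted steps of this class, the shift has its median at -4.7 kcal/mol; -7.8 kcal/mol to -3.3 kcal/mol holds eight of ten; among those counted, this step lies inside that span. For a further step of this class, take 4.7 kcal/mol off the value at B3LYP/def2-SVP, and the result estimates that step's reaction energy at B3LYP-D3(BJ)/def2-SVP, usually to within 3.1 kcal/mol (how far that span reaches from its median); that margin is on the change of level alone. On this step: -53.6 kcal/mol less 4.7 kcal/mol gives -58.3 kcal/mol; the value computed at B3LYP-D3(BJ)/def2-SVP is -57.8 kcal/mol, 0.5 kcal/mol away, inside the margin.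

How often such an estimate holds was counted on some computed cases of the class; for further cases it may hold less often.

This step's reaction energy is better taken from ωB97M-V/def2-TZVP, which on the same geometries gives -51.8 kcal/mol.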